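Two bonds have to be made in `C[C:1](C)=[S+:8][O-:7].C[C:6]#[C:4]c1ccc(Cl)cc1>>C[C:1]1(C)[S:8][O:7][C:4](c2ccc(Cl)cc2)=[C:6]1C`, C1-C6 and O7-C4, and in the same step C1-S8 drops to a single bond and C6-C4 drops to a double bond. As drawn, from left to right, this step is a 1,3-dipolar cycloaddition of a sulfine (a thiocarbonyl oxide) to an alkyne. The sulfine `C[C:1](C)=[S+:8][O-:7]` is a three-atom chain of C1, S8 and O7. C1 carries two methyl groups and is doubly bonded to S8; S8 carries the formal positive charge and is singly bonded to O7, which carries the formal negative charge. The alkyne `C[C:6]#[C:4]c1ccc(Cl)cc1` is an internal one: C6 bears a methyl group, C4 bears a para-chlorophenyl group, and the triple bond joins these two carbons. The two ends of the three-atom chain, C1 and O7, are the atoms that take up new partners: C1 pairs with the methyl-bearing C6, and O7 pairs with the aryl-bearing C4. S8 forms no bond to the alkyne and remains between C1 and O7, and S8-O7 is drawn as a single bond on both sides of the arrow. At the saddle point the reacting atoms C1, C6, C4, O7 and S8 form a ring of five atoms. The product `C[C:6]1=[C:4](c2ccc(Cl)cc2)[O:7][S:8][C:1]1(C)C` has a new five-membered ring, closed by C1-C6 and O7-C4. In it, C1 is a saturated carbon bearing two methyl groups, S8 and C6; a ring double bond joins C4, with its aryl group, to C6, with its methyl group; and the formal charges are gone. Barriers from the separated molecules, in electronic energy, in the gas phase, on geometries optimised at B3LYP-D3(BJ)/def2-SVP. The barrier of this step: 15.7 kcal/mol at B3LYP-D3(BJ)/def2-SVP; 26.1 kcal/mol at ωB97M-V/def2-TZVP; the move, +10.4 kcal/mol. In its class, 511 steps computed alike, the same change comes to +10.6 kcal/mol in the median and to between +9.5 kcal/mol and +11.7 kcal/mol in eight of ten: this step lies inside that span. What to allow for on a next step of this class computed alike: 1.1 kcal/mol around the barrier at B3LYP-D3(BJ)/def2-SVP with the class's median added, as in eight of ten or more of these steps. Held against this step: the sum, 26.3 kcal/mol, lies 0.2 kcal/mol from the barrier at ωB97M-V/def2-TZVP, 26.1 kcal/mol: inside the allowance.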